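Look at the two molecules as drawn, `[BH3-:1][NH3+:5]` and `C[CH:4]=[O:6]`, and ask what sits on the reacting atoms. B1 carries a formal negative charge and hydrogens, one of them H1. N5, bonded directly to B1, carries a formal positive charge and hydrogens, one of them H5. In the partner, C4 bears a methyl group and a hydrogen and is double-bonded to O6. What has to happen? B1-H1 breaks and H1-C4 forms. H5-N5 breaks and H5-O6 forms. In the drawn structures C4-O6 drops to a single bond. You end with `BN` and `CCO`.

How high would you guess the climb to be? The forecaster reasoned that the hydrogen on boron is hydridic and would suit an electrophilic carbonyl carbon. It reasoned that the hydrogen on nitrogen is protic and would suit a basic oxygen, so that the two transfers should reinforce each other. The methyl group was expected to take away some electrophilicity, yet the forecaster thought an aldehyde should stay a reactive hydride acceptor. For the reaction energy, the forecaster argued that two strong bonds would replace two weaker ones. It reasoned that the lost carbonyl pi bond should be partly repaid between boron and nitrogen.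

Now we need a convention: what follows is electronic energy at ωB97M-V/def2-TZVP on geometries from B3LYP-D3(BJ)/def2-SVP in the gas phase wherever nothing else is named, with each barrier counted from the separated molecules. For this saddle point the calculation gives a barrier of 5.2 kcal/mol in electronic energy above the separated molecules at ωB97M-V/def2-TZVP//B3LYP-D3(BJ)/def2-SVP in the gas phase. On the height of the climb, the blind forecast of 21.0 kcal/mol for the barrier in electronic energy above the separated molecules at ωB97M-V/def2-TZVP//B3LYP-D3(BJ)/def2-SVP in the gas phase came out 15.8 kcal/mol too high. The blind forecast of -15.0 kcal/mol for the reaction energy in electronic energy between the separate, relaxed molecules of the two sides at ωB97M-V/def2-TZVP//B3LYP-D3(BJ)/def2-SVP in the gas phase came out 7.7 kcal/mol too high.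

Is that one number the barrier? It is one of several. Zero-point energy is the vibrational energy that a molecule keeps even in its lowest state. You will find that going from electronic energy to electronic energy with zero-point energy at B3LYP-D3(BJ)/def2-SVP in the gas phase moves the barrier, counted from the separated molecules, by 0.1 kcal/mol, which counts as about the same. Next, going from electronic energy to enthalpy at B3LYP-D3(BJ)/def2-SVP in the gas phase lowers the barrier, counted from the separated molecules, by 1.3 kcal/mol. Free energy is the next kind, and here you get a barrier of 16.0 kcal/mol in free energy (harmonic, 1 atm) above the separated molecules at ωB97M-V/def2-TZVP//B3LYP-D3(BJ)/def2-SVP in the gas phase. With the low modes treated differently the result is a barrier of 16.2 kcal/mol in free energy (low modes after Grimme, 1 atm) above the separated molecules at ωB97M-V/def2-TZVP//B3LYP-D3(BJ)/def2-SVP in the gas phase. With the other standard state it becomes a barrier of 14.1 kcal/mol in free energy (harmonic, 1 M) above the separated molecules at ωB97M-V/def2-TZVP//B3LYP-D3(BJ)/def2-SVP in the gas phase.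

What do other levels say on the same geometries? Side by side, the barrier in electronic energy above the separated molecules in the gas phase, always with the saddle point and the minima on both sides as optimised at B3LYP-D3(BJ)/def2-SVP, comes to -0.6 kcal/mol at B3LYP-D3(BJ)/def2-SVP, 1.9 kcal/mol at B3LYP-D3(BJ)/6-31G(d), 2.7 kcal/mol at M06-2X/def2-TZVP, 3.6 kcal/mol at ωB97X-D/6-311+G(d,p) and 5.2 kcal/mol at ωB97M-V/def2-TZVP.

Last, the medium. For toluene, going from the gas phase to the SMD (solvation model based on density) continuum model of toluene at B3LYP-D3(BJ)/def2-SVP, in electronic energy, raises the barrier, counted from the separated molecules, by 5.4 kcal/mol. For acetonitrile, going from the gas phase to the SMD (solvation model based on density) continuum model of acetonitrile at B3LYP-D3(BJ)/def2-SVP, in electronic energy, raises the barrier, counted from the separated molecules, by 10.8 kcal/mol.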